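`CC(C)O[C:8]1=[C:6](Cl)[C:9](=[O:7])[C:2](=[O:4])[O:5]1>>CC(C)O[C:8]([C:6](Cl)=[C:9]=[O:7])=[O:5].[C-:2]#[O+:4]`

`CC(C)[C:8]1=[C:6](Cl)[C:9](=[O:7])[C:2](=[O:4])[O:5]1>>CC(C)[C:8]([C:6](Cl)=[C:9]=[O:7])=[O:5].[C-:2]#[O+:4]`

One class holds both reactions shown: taken from left to right as drawn, either one is a loss of carbon monoxide from a furan-2,3-dione to an alpha-oxoketene.

In both reactions the left-hand side is one molecule, a five-membered ring of O5, C2, C9, C6 and C8, and the right-hand side is two molecules: carbon monoxide, built from C2 and O4, and an open-chain alpha-oxoketene that holds the remaining ring atoms. The bond changes are common to the isopropoxy member and the isopropyl member. O5-C2 breaks and C2-C9 breaks, so the right-hand side has no ring. O5-C8 rises to a double bond, and C8 is a carbonyl carbon on the right-hand side. C9-C6 rises to a double bond, and C9 then carries two double bonds, one of them to O7. C6-C8 drops to a single bond. C2-O4 rises to a triple bond. The one group that is changed stands on C8: an isopropoxy group in the isopropoxy member, an isopropyl group in the isopropyl member. On each side the group sits on an atom whose bonds change, with O5 and C6 as neighbours of that atom. C2 lies further off on the left-hand side and belongs to the other molecule on the right-hand side.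

The same structures, optimised at B3LYP-D3(BJ)/def2-SVP, are used for both kinds of energy, and the harmonic frequencies come from that level; one definition serves both members: right-hand side less left-hand side, taken between the separate, relaxed molecules of the two sides; lower means further towards the negative; at 1.0 kcal/mol or less apart, two reaction energies are too close to call; only the kind of energy changes; level and medium stay B3LYP-D3(BJ)/def2-SVP and the gas phase; free energy is meant at 298.15 K, with each molecule as an ideal gas at 1 atm; where one molecule becomes two, vibration is traded for the free motion of a further molecule, and the entropy so gained puts the reaction energy in free energy below the electronic one. For the reaction energy in electronic energy the calculation returns 13.8 kcal/mol for the isopropoxy member and 25.3 kcal/mol for the isopropyl member; the two differ by 11.5 kcal/mol, with the isopropoxy member the lower. In free energy, -1.8 kcal/mol is computed as the reaction energy of the isopropoxy member, 10.2 kcal/mol as that of the isopropyl member; the two differ by 12.0 kcal/mol, with the isopropoxy member the lower. The difference, the isopropyl member's reaction energy less the isopropoxy member's, is itself a reaction energy: that of a formal exchange, the isopropyl member's reaction run forwards and the isopropoxy member's run backwards. On going from electronic energy to free energy the reaction energy of the isopropoxy member shifts by -15.6 kcal/mol, the one of the isopropyl member by -15.1 kcal/mol; that takes the difference from +11.5 kcal/mol to +12.0 kcal/mol: a change of 0.5 kcal/mol. Within the class (341 counted pairs from 235 reactions), a pair's difference changes by a median of 0.3 kcal/mol, against 15.7 kcal/mol for a reaction energy alone, both as sizes; in eight pairs out of ten the change is 0.6 kcal/mol or less; a lower member is named in electronic energy in 196 pairs; in free energy that member stays lower in 188, gives way in none, and the call is too close in 8; this pair was itself counted. Looking ahead to the next pair of this class, estimate the difference in free energy by the one in electronic energy; eight times out of ten the two lie within 0.6 kcal/mol; the lower member stays the lower in 188 of 196 pairs that can be ranked; single reaction energies are shifted at least twice as much, 15.7 kcal/mol against 0.3 kcal/mol in the median; the 0.6 kcal/mol reflects how the differences scatter, not how accurate the harmonic treatment is. In this pair the difference changes by 0.5 kcal/mol, within the rule's 0.6 kcal/mol; the ranking is the same both times: the isopropoxy member lies lower in electronic energy and in free energy.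

How often such an estimate holds was counted on some computed cases of the class; for further cases it may hold less often.

The electronic reaction energies are better taken from ωB97M-V/def2-TZVP, which on the same geometries gives +6.1 kcal/mol for the isopropoxy member and +19.0 kcal/mol for the isopropyl member.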